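The forecaster looked at `C=[C:8](C)[CH2:5]C.N[NH2:1]>>C[CH3:5].C=[C:8](C)[NH:1]N` and thought of a tight exchange among four atoms. Partner A is `N[NH2:1]`, which bears N1 and H1, and partner B is `C=[C:8](C)[CH2:5]C`, which bears C5 and C8. C8 is the alkene carbon that also bears a methyl group and is bonded to C5, the methylene carbon that carries the other methyl group. N1 is joined to the second nitrogen and bears H1. C5-H1 and C8-N1 form; N1-H1 and C5-C8 break. The reacting atoms form a ring of four atoms at the transition state.

How costly should such a step be? The forecaster reasoned that a hydrogen must pass from nitrogen to a saturated carbon as a strong carbon-carbon bond is cleaved. It judged that exchanges of this kind rank among the most costly elementary steps in neutral organic chemistry. The forecaster thought that the alkene on C8 and the second nitrogen on N1 would do little to soften this.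

Where on the path should the transition state stand? The forecaster reasoned that two strong bonds are traded for two strong bonds, so the transition state should sit around the middle of the path. It expected C5-C8 to be stretched past its normal length, because that bond would have to give way before the hydrogen could be captured. It also expected N1-H1 to be stretched, with the hydrogen on its way toward carbon.

How high is the climb? The level is ωB97M-V/def2-TZVP//B3LYP-D3(BJ)/def2-SVP in the gas phase and the energies are given in electronic energy, unless something else is named; a barrier is counted from the separated molecules. The calculation gives a barrier of 82.8 kcal/mol in electronic energy above the separated molecules at ωB97M-V/def2-TZVP//B3LYP-D3(BJ)/def2-SVP in the gas phase. The blind forecast of 96.0 kcal/mol for the barrier in electronic energy above the separated molecules at ωB97M-V/def2-TZVP//B3LYP-D3(BJ)/def2-SVP in the gas phase came out 13.2 kcal/mol too high. The two ends of the step are separated by a reaction energy in electronic energy between the separate, relaxed molecules of the two sides at ωB97M-V/def2-TZVP//B3LYP-D3(BJ)/def2-SVP in the gas phase that comes to -5.2 kcal/mol.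

What moves at the saddle point? The optimised structure has a single imaginary frequency of 675i cm-1. C5-H1 makes up 87% of the stretching of the four forming and breaking bonds in the imaginary mode.

What do the breaking bonds look like there? The path starts with N1-H1 at 1.02 Å at the reactant end of the path and arrives at N1-H1 at 1.07 Å at the transition state. The forecast of 1.35 Å for N1-H1 came out 0.28 Å too long. The carbon-carbon bond in the ring starts as C5-C8 at 1.51 Å at the reactant end of the path and arrives at C5-C8 at 2.36 Å at the transition state. The forecast of 2.20 Å for C5-C8 came out 0.16 Å too short.

And the new bonds? The saddle point has C8-N1 at 1.49 Å and C5-H1 at 1.92 Å. The optimised product end has C8-N1 at 1.40 Å at the product end of the path and C5-H1 at 1.10 Å.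

How far has each bond come? The bond orders are of Wiberg's kind, in the IAO basis and the charges are IAO charges, at B3LYP-D3(BJ)/def2-SVP. C8-N1 stands at 81% of its change in bond order at the transition state, and C5-C8 stands at 72% of its change in bond order. N1-H1 stands at 22% of its change in bond order, and C5-H1 stands at 12% of its change in bond order. On average the four forming and breaking bonds stand at 47% of their change in bond order. The four bonds show a synchronicity of 0.58 at the transition state. As for the sequence, along the path C5-H1 lags behind C8-N1, and along the path N1-H1 lags behind C5-C8. The path runs in one stage. The blind forecast that the transition state would be central holds: the transition state is central.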